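A: Both paths start from a five-membered ring that holds one sulfur and four carbons. The sulfur carries two oxygens, and one of the carbons bonded to it carries a tert-butoxy group. With labels, the ring is drawn as `CC(C)(C)O[C@H:7]1[CH:3]=[CH:1][CH2:5][S:6]1(=O)=O` on the Z-alkene path and as `CC(C)(C)O[C@@H:7]1[CH:3]=[CH:1][CH2:5][S:6]1(=O)=O` on the E-alkene path. These drawings are mirror images, and either enantiomer can take either path.

B: Walk me round the ring.

A: C7 holds the tert-butoxy group and is bonded to S6 and C3. C3 and C1 share the double bond of the ring. C5 is the methylene carbon that closes the ring at S6.

B: And what has to change?

A: The list is the same on both paths. C7-S6 breaks and C5-S6 breaks, and the sulfur leaves with its two oxygens as `O=S=O`. C7-C3 rises to a double bond, C1-C5 rises to a double bond, and C3-C1 drops to a single bond. The four carbons stay behind as an open chain, with the tert-butoxy group still on C7 and C5 as its methylene end.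

B: Then the bonds give no fork. What does?

A: The name of the product. The Z-alkene path runs `CC(C)(C)O[C@H:7]1[CH:3]=[CH:1][CH2:5][S:6]1(=O)=O>>CC(C)(C)O/[CH:7]=[CH:3]\[CH:1]=[CH2:5].O=[S:6]=O`, and the E-alkene path runs `CC(C)(C)O[C@@H:7]1[CH:3]=[CH:1][CH2:5][S:6]1(=O)=O>>CC(C)(C)O/[CH:7]=[CH:3]/[CH:1]=[CH2:5].O=[S:6]=O`. The label Z or E belongs to C7-C3. Each path is a single step.

B: That leaves three open questions. The two breaking bonds sit on either side of the sulfur: do they stretch alike at each transition state, or has one gone further? How high is each barrier? And which path has the lower one?

A: Bonds to begin with, and a word on how progress is judged: by bond order is meant the Wiberg bond order in the IAO basis, at B3LYP-D3(BJ)/def2-SVP. Take the optimised saddle point that leads to the Z-alkene. C7-S6 at the Z-alkene transition state, 2.46 Å, is longer than C5-S6, 2.06 Å, and C7-S6 is further along than C5-S6 at the Z-alkene transition state.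

B: Now the same two bonds on the way to the E-alkene.

A: C5-S6 at the E-alkene transition state, 2.06 Å, is shorter than C7-S6, 2.47 Å, and at the E-alkene transition state, C5-S6 is less advanced than C7-S6.

B: Good, on to the heights. What convention do we use?

A: For all that comes now, the level is ωB97M-V/def2-TZVP//B3LYP-D3(BJ)/def2-SVP in the gas phase and the energies are given in electronic energy, unless something else is named; a barrier is counted from the reactant at its lowest located minimum.

B: How high is each barrier, then?

A: In the calculation, from the E-alkene path to the Z-alkene path the barrier in electronic energy above the reactant at its lowest located minimum at ωB97M-V/def2-TZVP//B3LYP-D3(BJ)/def2-SVP in the gas phase goes up by 4.6 kcal/mol, from 23.1 kcal/mol to 27.7 kcal/mol.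

B: And the verdict between the two?

A: On these barriers, the E-alkene path is favoured over the Z-alkene path, of the paths computed.

B: What sets the two saddle points apart? Do the breaking bonds tell them apart?

A: Lay the two structures next to each other: the two paths are about the same in the C7-S6 distance, the C5-S6 distance, the share of its change in bond order that C7-S6 has made and the share of its change in bond order that C5-S6 has made, all at the transition state.

B: Where on its path does each transition state sit?

A: The transition state is central in both paths.

B: And the whole reaction, from the ring to the separated products?

A: For that comparison, the reaction energy in electronic energy between the separate, relaxed molecules of the two sides at ωB97M-V/def2-TZVP//B3LYP-D3(BJ)/def2-SVP in the gas phase on the E-alkene path, 12.0 kcal/mol, and that on the Z-alkene path, 12.0 kcal/mol, are about the same.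

B: One last question: how do the barriers look at the level of the geometries?

A: The barrier in electronic energy above the reactant at its lowest located minimum at B3LYP-D3(BJ)/def2-SVP in the gas phase on the Z-alkene path, 14.5 kcal/mol, is higher than that on the E-alkene path, 10.7 kcal/mol.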